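`CC(C)(C)/[CH:6]=[CH:1]/[CH2:8][SiH:2](C)C>>CC(C)(C)[C@H:6]([SiH:2](C)C)[CH:1]=[CH2:8]`

`C[SiH:2](C)[CH2:8]/[CH:1]=[CH:6]/c1ccc(Cl)cc1>>C[SiH:2](C)[C@@H:6](c1ccc(Cl)cc1)[CH:1]=[CH2:8]`

As drawn, from left to right, either reaction is a 1,3-silyl shift of an allylsilane.

The single change between the two structures is the group on C6: a tert-butyl group in the tert-butyl member, a 4-chlorophenyl group in the 4-chlorophenyl member. The tert-butyl group is bonded to C6 through its quaternary carbon, and the 4-chlorophenyl group through a ring carbon, with the chlorine on the ring carbon opposite. The remainder of the reactant is common to both members. Its silicon, Si2, bears two methyl groups and one hydrogen and is bonded to the methylene carbon C8. C8 is bonded to C1, and C1 is joined to C6 by a trans double bond. In both reactions the Si2-C6 bond forms and the Si2-C8 bond breaks, the C1-C6 double bond drops to a single bond, and the C8-C1 bond rises to a double bond. The varied group therefore stands directly on a reacting atom, the carbon that receives the silicon, and it stays there. Each product is an isomer of its reactant: C6 is now a stereocentre bearing the dimethylsilyl group, one hydrogen, the varied group and a terminal vinyl group made up of C1 and C8.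

Both kinds of energy rest on the geometries computed at B3LYP-D3(BJ)/def2-SVP, and the harmonic frequencies are computed there too; both members' barriers are counted from the reactant at its lowest located minimum; the barriers are given at B3LYP-D3(BJ)/def2-SVP, in the gas phase, all of them; no lower barrier is named where the two lie within 1.0 kcal/mol; 298.15 K and 1 atm, ideal gas, are the conditions of the free energies.

In electronic energy the barrier is 52.1 kcal/mol for the tert-butyl member and 48.2 kcal/mol for the 4-chlorophenyl member, a gap of 3.9 kcal/mol with the 4-chlorophenyl member as the lower.

The barriers in free energy are 52.7 kcal/mol for the tert-butyl member and 48.3 kcal/mol for the 4-chlorophenyl member; between the two lies a gap of 4.4 kcal/mol, the 4-chlorophenyl member being the lower.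

With the change of the kind of energy the tert-butyl member's barrier moves by +0.6 kcal/mol and the 4-chlorophenyl member's by +0.1 kcal/mol; the gap between the two, counted as the 4-chlorophenyl member's barrier less the tert-butyl member's, changes from -3.9 kcal/mol to -4.4 kcal/mol, by 0.5 kcal/mol.

For the 257 pairs counted in this class, which 198 reactions make up, a barrier's move has a median size of 0.4 kcal/mol, a gap's move one of 0.3 kcal/mol, and eight of ten gaps move by no more than 0.6 kcal/mol; counted over the 166 pairs whose gap is called in electronic energy: the same order in free energy in 153, the other order in none, too close to call in 13; this pair is among those counted.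

If a further pair of this class is in question, the estimate of the gap in free energy is the gap in electronic energy, to within 0.6 kcal/mol in eight cases of ten; against a gap's 0.3 kcal/mol, a barrier's own median move is 0.4 kcal/mol: more, but not twice as much; how true the harmonic treatment is lies outside these numbers.

With 0.5 kcal/mol, the move of this pair's gap lies within the allowance of 0.6 kcal/mol; the pair's order holds: the 4-chlorophenyl member has the lower barrier in electronic energy and in free energy.

How often such an estimate holds was counted on some computed cases of the class; for further cases it may hold less often.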